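The forecaster's first thought on seeing the structures belongs to this drawing, and I begin there too: `COc1ccc([C@@H]2CC(=O)[C@H](C)[C@H](c3ccc(OC)cc3)N2C(=O)[CH2:4][Cl:6])cc1.COC(=O)C[S-:9]>>COC(=O)C[S:9][CH2:4]C(=O)N1[C@H](c2ccc(OC)cc2)CC(=O)[C@H](C)[C@@H]1c1ccc(OC)cc1.[Cl-:6]`

As drawn, from left to right, this step is a displacement of chloride from a chloroacetamide by a thiolate.

I read the drawing slowly. C4 is a methylene group between the amide carbonyl and Cl6. The amide nitrogen belongs to a six-membered ring, and that ring carries a ketone carbonyl, a methyl group and two methoxyphenyl groups. The thiolate carries an ester group. Two bonds change: C4-S9 forms and C4-Cl6 breaks.

Now I think as the forecaster thought. The forecaster pictured S9 attacking C4 from the back side with chloride departing opposite. The forecaster reasoned that the amide carbonyl should make substitution easier than at a simple alkyl chloride. It argued that the ester group should slightly weaken the thiolate as a nucleophile. The forecaster judged that the aryl groups should hinder the approach only slightly. The forecaster reasoned that the anion should lie strongly bound against the polarised hydrogens on C4. That binding would be partly lost at the transition state, so the forecaster concluded that some barrier should remain. It reasoned that sulfur should be the better nucleophile in this setting. The forecaster assumed a step that runs downhill, and it concluded that the transition state should be somewhat early. The forecaster expected C4-Cl6 to be stretched at the transition state and C4-S9 to remain long. The forecaster guessed a figure for the barrier and for each of these two lengths.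

I leave the forecast there and open the calculation.

Energy now, and I fix the setting: the setting, unless another is named: electronic energy, OrbMol v2, the gas phase, with a barrier measured from the complex of the two partners. No DFT was run here: OrbMol v2 is a neural network potential fitted to ωB97M-V/def2-TZVPD data; only one starting conformer was followed.

The step comes out with a 6.8 kcal/mol barrier; the blind forecast of 10.0 kcal/mol for the barrier was 3.2 kcal/mol too high.

I commit to that number and turn to the electrons. By bond order is meant the Wiberg bond order from GFN2-xTB, by charge the GFN2-xTB charge, on the potential's geometries.

Charge is my next question: the thioglycolate thiolate has given up charge at the transition state, and the substrate has taken up charge at the transition state.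

Two bond orders come next: a C4-S9 bond order of 0.35 at the transition state and a C4-Cl6 bond order of 0.51.

Now I want distances, and I turn to the bond that breaks. The reactant has C4-Cl6 measuring 1.82 Å at the reactant end of the path. The saddle point has C4-Cl6 measuring 2.19 Å at the transition state, and the forecast of 2.20 Å for C4-Cl6 was 0.01 Å too long, which counts as a hit.

Then the bond that forms. The product has C4-S9 measuring 1.82 Å at the product end of the path. The optimised saddle point shows C4-S9 measuring 2.50 Å at the transition state. The forecast of 2.50 Å for C4-S9 was exactly right, which counts as a hit.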